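Let me start with what is drawn. The three-atom molecule `[CH:6]#[N+:7][NH-:4]` has a carbon end, C6, that carries one hydrogen and is triple-bonded to N7. N7 bears the formal plus charge. Its other neighbour, N4, bears the formal minus charge and one hydrogen. Nothing else sits on either end. The alkene `C[C:2](C1CC1)=[CH2:8]` has two distinct carbons. C2 holds a methyl group and a cyclopropyl group. C8 is a bare methylene end.

Now I count the ends. There are two on each molecule, and that allows two pairings. I write both down. In one pairing C6-C2 and N4-C8 form: this is the substituted carbon at carbon path, with product `C[C@:2]1(C2CC2)[CH:6]=[N:7][NH:4][CH2:8]1`. In the other pairing C6-C8 and N4-C2 form: this is the substituted carbon at nitrogen path, with product `C[C@:2]1(C2CC2)[CH2:8][CH:6]=[N:7][NH:4]1`. Each product is a five-membered ring. In the first ring C2 is bonded to C6 and C8. In the second ring C2 is bonded to N4 and C8. On both paths C2-C8 drops to a single bond. On both paths C6-N7 goes from triple to double as drawn.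

What should decide between the two pairings? The forecaster reasoned that C6 would carry the larger coefficient in the frontier orbitals. It reasoned that C8 would be the more polarized end of the alkene, with the methyl and cyclopropyl groups pushing electron density toward it. Matching large with large should put the new bond between C6 and C8. The forecaster judged that the cyclopropyl group would reinforce this polarization. The forecaster argued that building the quaternary centre at N4 would cost less than pressing the methyl and cyclopropyl groups against C6. The forecaster reasoned that both effects would point the same way. The forecaster expected that the substituted carbon at nitrogen path would have the lower barrier, and it guessed a size for the gap between the two barriers.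

Unless something else is named, an energy here is an electronic energy at ωB97M-V/def2-TZVP on geometries from B3LYP-D3(BJ)/def2-SVP in the gas phase, and a barrier is counted from the separated molecules. On the order of the two barriers, the blind forecast that the substituted carbon at nitrogen path would have the lower barrier holds: the barrier in electronic energy above the separated molecules at ωB97M-V/def2-TZVP//B3LYP-D3(BJ)/def2-SVP in the gas phase on the substituted carbon at nitrogen path, 8.7 kcal/mol, is lower than that on the substituted carbon at carbon path, 11.0 kcal/mol. The blind forecast of 3.0 kcal/mol for the gap by which the substituted carbon at nitrogen path would lie below the other, both barriers taken in electronic energy above the separated molecules at ωB97M-V/def2-TZVP//B3LYP-D3(BJ)/def2-SVP in the gas phase, came out 0.7 kcal/mol too large, which counts as a hit.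

Now I walk to the transition states. How far have the forming bonds come at each one? Bond orders are Wiberg bond orders in the IAO basis, at B3LYP-D3(BJ)/def2-SVP. I take the substituted carbon at nitrogen path now. Its reacting atoms form a ring of five atoms at the transition state. C6-C8 has covered 27% of the way to its product bond order at the transition state of the substituted carbon at nitrogen path, and N4-C2 has covered 18% of the way to its product bond order. I keep those two figures in mind and turn to the substituted carbon at carbon path. Its reacting atoms form a ring of five atoms as well, with the partners of C6 and N4 swapped. C6-C2 has covered 27% of the way to its product bond order at the transition state of the substituted carbon at carbon path, and N4-C8 has covered 24% of the way to its product bond order.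

I put the two paths on one scale. The substituted carbon at nitrogen path is favoured over the substituted carbon at carbon path, of the paths computed. In the calculation, the barrier in electronic energy above the separated molecules at ωB97M-V/def2-TZVP//B3LYP-D3(BJ)/def2-SVP in the gas phase of the substituted carbon at carbon path lies 2.3 kcal/mol above that of the substituted carbon at nitrogen path.

What sets the two saddle points apart? I ask about the overall progress of bond making. The mean share of their change in bond order that the two forming bonds have made at the transition state of the substituted carbon at nitrogen path, 22%, and that at the transition state of the substituted carbon at carbon path, 26%, are about the same. Next comes the balance between the two new bonds. The synchronicity at the transition state of the substituted carbon at carbon path, 0.94, is larger than that at the transition state of the substituted carbon at nitrogen path, 0.80. Where along each path do the saddle points sit? The transition state is early in both paths.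

Now the far side of each path, the two rings. For those products, the reaction energy in electronic energy between the separate, relaxed molecules of the two sides at ωB97M-V/def2-TZVP//B3LYP-D3(BJ)/def2-SVP in the gas phase on the substituted carbon at carbon path, -65.8 kcal/mol, is higher than that on the substituted carbon at nitrogen path, -69.4 kcal/mol. One last pair of numbers remains. In the calculation, the barrier in electronic energy above the separated molecules at B3LYP-D3(BJ)/def2-SVP in the gas phase on the substituted carbon at nitrogen path, 4.9 kcal/mol, is lower than that on the substituted carbon at carbon path, 7.6 kcal/mol.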